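I start with the drawing: `C1CC1[C:8](/[CH:5]=[CH:7]/COC[CH:4]=[CH2:1])=[CH2:6]>>C1CC1[C:8]1=[CH:5][C@H:7]2COC[C@H:4]2[CH2:1][CH2:6]1`. C8 carries the cyclopropyl ring and the methylene end C6. C5 links C8 to C7. C7 carries the tether: a methylene, the oxygen, a second methylene, and then C4. C4 bears the terminal methylene C1. I commit to the bonds now. C7-C4 forms and C6-C1 forms. C5-C8 rises to a double bond. C7-C5 drops to a single bond. C8-C6 drops to a single bond. C4-C1 drops to a single bond. The product has a six-membered carbon ring fused to a five-membered ring holding the oxygen. As drawn, from left to right, this step is an intramolecular Diels-Alder reaction.

What should the climb cost? The forecaster reasoned that the vinyl group carried no activating group. It expected a barrier like that of an unactivated hydrocarbon case. The forecaster thought the short ether tether would hold the reacting ends close. It reasoned that bending C7 toward C4 would still cost some energy. The cyclopropyl group on C8 should do little to the barrier. The barrier should sit somewhat below that of a comparable intermolecular case. For the end of the path, the forecaster reasoned that two pi bonds would become two sigma bonds. It expected a strongly exothermic step. It thought the rings of the product would add little energy.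

I need an energy now. Here the level is ωB97M-V/def2-TZVP//B3LYP-D3(BJ)/def2-SVP in the gas phase, energies are told in electronic energy and a barrier is measured from the reactant at its lowest located minimum, save where something else is named. The saddle point has a cis ring fusion. The calculation gives a 25.8 kcal/mol barrier at ωB97M-V/def2-TZVP//B3LYP-D3(BJ)/def2-SVP in the gas phase, in electronic energy, above the reactant at its lowest located minimum. On the height of the climb: the blind forecast of 26.0 kcal/mol for the barrier in electronic energy above the reactant at its lowest located minimum at ωB97M-V/def2-TZVP//B3LYP-D3(BJ)/def2-SVP in the gas phase came out 0.2 kcal/mol too high, which counts as a hit.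

Next I vary the method. The barrier in electronic energy above the reactant at its lowest located minimum in the gas phase, always with the saddle point and the minima on both sides as optimised at B3LYP-D3(BJ)/def2-SVP, comes to 20.8 kcal/mol at B3LYP-D3(BJ)/def2-SVP, 18.8 kcal/mol at PBE0-D3(BJ)/def2-SVP, 24.8 kcal/mol at ωB97X-D/def2-SVP and 25.8 kcal/mol at ωB97M-V/def2-TZVP. I take the shifts one at a time. Going from B3LYP-D3(BJ)/def2-SVP to PBE0-D3(BJ)/def2-SVP//B3LYP-D3(BJ)/def2-SVP, in electronic energy in the gas phase, lowers the barrier, counted from the reactant at its lowest located minimum, by 2.0 kcal/mol. Then the second one. Going from B3LYP-D3(BJ)/def2-SVP to ωB97X-D/def2-SVP//B3LYP-D3(BJ)/def2-SVP, in electronic energy in the gas phase, raises the barrier, counted from the reactant at its lowest located minimum, by 4.0 kcal/mol.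

Now I replace the gas with a continuum. Going from the gas phase to a conductor-like polarizable continuum model of acetonitrile at B3LYP-D3(BJ)/def2-SVP, in electronic energy, moves the barrier, counted from the reactant at its lowest located minimum, by 0.1 kcal/mol: the two values count as about the same. The other model of that solvent is next. Going from the gas phase to the SMD (solvation model based on density) continuum model of acetonitrile at B3LYP-D3(BJ)/def2-SVP, in electronic energy, moves the barrier, counted from the reactant at its lowest located minimum, by 0.5 kcal/mol: the two values count as about the same. Then I move to a second solvent. Going from the gas phase to a conductor-like polarizable continuum model of toluene at B3LYP-D3(BJ)/def2-SVP, in electronic energy, moves the barrier, counted from the reactant at its lowest located minimum, by 0.0 kcal/mol: the two values count as about the same. Its other model remains. Going from the gas phase to the SMD (solvation model based on density) continuum model of toluene at B3LYP-D3(BJ)/def2-SVP, in electronic energy, moves the barrier, counted from the reactant at its lowest located minimum, by 0.3 kcal/mol: the two values count as about the same.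

Where does the step lead? The path ends with a reaction energy of -44.1 kcal/mol at ωB97M-V/def2-TZVP//B3LYP-D3(BJ)/def2-SVP in the gas phase, in electronic energy, between the minima at the two ends of the path. A second value is a reaction energy of -42.0 kcal/mol at B3LYP-D3(BJ)/def2-SVP in the gas phase, in electronic energy, between the minima at the two ends of the path. A third value is a reaction energy of -40.9 kcal/mol at ωB97M-V/def2-TZVP//B3LYP-D3(BJ)/def2-SVP in the gas phase, in electronic energy, between the reactant and the product, each at its lowest located minimum. The blind forecast of -40.0 kcal/mol for the reaction energy in electronic energy between the reactant and the product, each at its lowest located minimum at ωB97M-V/def2-TZVP//B3LYP-D3(BJ)/def2-SVP in the gas phase came out 0.9 kcal/mol too high, which counts as a hit.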